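A forecaster working blind gets the structures, the bonds that change, the level and the medium, and nothing else: no energy, no length, no bond order. The step on the table is `COC(=O)c1ccc([C:3](=[CH2:9])[CH2:4][S@@:2](C)=[O:5])cc1>>COC(=O)c1ccc([C:3]([CH2:9][O:5][S:2]C)=[CH2:4])cc1`. The step drawn here, read from left to right, is a [2,3]-sigmatropic rearrangement of an allylic sulfoxide or selenoxide (the Mislow-Evans type).

Reading the drawing from the left, S2 carries a methyl group, the oxygen O5 and the methylene carbon C4. C4 is joined to C3, and C3 is double-bonded to the terminal methylene carbon C9. C3 also bears a benzene ring with a methyl ester group in the para position. On the right, O5 sits on C9, S2 has stayed on O5, and the double bond runs between C3 and C4. So C9-O5 forms and C4-S2 breaks. As drawn, C3-C4 rises to a double bond, C9-C3 drops to a single bond, and S2-O5 drops to a single bond.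

The forecaster pictured one concerted shift through a ring of five atoms, with no charged intermediate needed. The forecaster reasoned that the aryl ring on C3 should ease the barrier slightly, on the mistaken premise that it could spread partial charge as C4 leaves sulfur; C3 is the middle carbon of the allyl unit, so charge on the end carbons does not delocalise into the ring. The forecaster argued that the product should be less stable than the sulfoxide, since a single sulfur-oxygen bond would replace a strong double one. It expected C4-S2 to be clearly stretched at the transition state and C9-O5 to be on its way but unfinished. The forecaster concluded with a figure for the barrier, a length for each of these two bonds, and a central transition state.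

Now the calculation. The level is ωB97M-V/def2-TZVP//B3LYP-D3(BJ)/def2-SVP in the gas phase, the energies are given in electronic energy and a barrier is counted from the reactant at its lowest located minimum, unless something else is named. For the height of the climb, the calculation gives a barrier of 25.7 kcal/mol above the reactant at its lowest located minimum, in electronic energy at ωB97M-V/def2-TZVP//B3LYP-D3(BJ)/def2-SVP in the gas phase. The blind forecast of 26.0 kcal/mol for the barrier in electronic energy above the reactant at its lowest located minimum at ωB97M-V/def2-TZVP//B3LYP-D3(BJ)/def2-SVP in the gas phase proved 0.3 kcal/mol too high, which counts as a hit. Between the two ends of the path stands a reaction energy that comes to 1.5 kcal/mol between the reactant and the product, each at its lowest located minimum, in electronic energy at ωB97M-V/def2-TZVP//B3LYP-D3(BJ)/def2-SVP in the gas phase. The path has a single stage.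

Now the carbon-sulfur bond. The path opens with C4-S2 measuring 1.88 Å at the reactant end of the path, and the saddle point then has C4-S2 measuring 2.46 Å at the transition state. The forecast of 2.35 Å for C4-S2 proved 0.11 Å too short, which counts as a hit.

The carbon-oxygen bond comes next. It ends with C9-O5 measuring 1.44 Å at the product end of the path, and on the way there the saddle point shows C9-O5 measuring 2.11 Å at the transition state. The forecast of 2.05 Å for C9-O5 proved 0.06 Å too short, which counts as a hit.

What remains is the bonding in that structure. By bond order is meant the Wiberg bond order in the IAO basis, by charge the IAO charge, at B3LYP-D3(BJ)/def2-SVP. The saddle point carries a C9-O5 bond order of 0.34 at the transition state and a C4-S2 bond order of 0.38. Around these two, the optimised structure has a C3-C4 bond order of 1.40, a C9-C3 bond order of 1.45 and an S2-O5 bond order of 1.17. On the sulfoxide unit, S2 carries a charge of 1.04 e on S2 at the reactant end of the path, then a charge of 0.69 e on S2 at the transition state. O5 carries a charge of -0.87 e on O5 at the reactant end of the path, then a charge of -0.70 e on O5 at the transition state.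

How far along is the step at its summit? C9-O5 has made 34% of its change in bond order, and C4-S2 has made 54% of its change in bond order. At the transition state, C9-O5 is less advanced than C4-S2. On average the two forming and breaking bonds stand at 44% of their change in bond order at the transition state, with a synchronicity of 0.78 at the transition state. The blind forecast that the transition state would be central holds: this is a central transition state.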